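Which bonds have to be made and broken in `O=[C:2]1[O:4][C@@H:11]2[CH:8]=[CH:5][C@@:7]1(C(F)(F)F)[CH:3]=[C:1]2c1ccco1>>O=[C:2]=[O:4].FC(F)(F)[c:7]1[cH:5][cH:8][cH:11][c:1](-c2ccco2)[cH:3]1`? The step drawn here, read from left to right, is a retro-Diels-Alder loss of carbon dioxide from the bicyclic adduct of a 2-pyrone and an alkyne. Two bonds have to break, C7-C2 and C11-O4. And the bonds to make? Between atoms that start apart there are none: every other change is a change of bond order between atoms that are already joined.

Now read the reactant, `O=[C:2]1[O:4][C@@H:11]2[CH:8]=[CH:5][C@@:7]1(C(F)(F)F)[CH:3]=[C:1]2c1ccco1`. It is a bicycle with two bridgehead atoms, C7 and C11, and three bridges of two atoms each between them. One bridge is the lactone unit: C2 is the carbonyl carbon, attached to C7, and O4 is the ring oxygen, attached to C11. The second bridge is the double bond C5-C8, with C5 attached to C7 and C8 attached to C11. The third bridge is the double bond C3-C1, with C3 attached to C7 and C1 attached to C11. Any two bridges and the two bridgeheads make a six-membered ring.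

What sits at the reacting atoms? C7 bears the trifluoromethyl group and has no hydrogen. C11, C8, C5 and C3 bear one hydrogen each. C1 bears the furan ring, joined through the ring carbon next to the furan oxygen.

Where does each bond end up? With C7-C2 and C11-O4 broken, C2 keeps its carbonyl oxygen, C2-O4 rises to a double bond, and the two oxygens and C2 make up carbon dioxide, `O=C=O`. C7-C5, C7-C3, C8-C11 and C11-C1, single as drawn in the reactant, gain double-bond character. C5-C8 and C3-C1, double as drawn in the reactant, become ring bonds of the same drawn kind. What is new in `FC(F)(F)[c:7]1[cH:5][cH:8][cH:11][c:1](-c2ccco2)[cH:3]1`? It has a benzene ring of six carbons, in which C7 bears the trifluoromethyl group and C1 bears the furan ring, with C3 and its hydrogen between them.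

Counted from the reactant at its lowest located minimum; in this class one molecule passes through the saddle point; all at B3LYP-D3(BJ)/def2-SVP, geometries and harmonic frequencies too, as an ideal gas at 298.15 K and 1 atm. Added here are the changes in zero-point energy and thermal enthalpy and the entropy term, which is minus the temperature times the change in entropy. A correction of -2.0 kcal/mol leads from 15.7 kcal/mol in electronic energy to 13.7 kcal/mol in free energy. By itself the entropy term is -0.4 kcal/mol: on one molecule's way to the saddle point, translation and nearly all rotation stay as they were. Four in five of 163 counted reactions of the class show a correction from -2.2 kcal/mol to -1.5 kcal/mol, median -1.9 kcal/mol; here it lies inside that range. A margin of 0.4 kcal/mol around the electronic barrier less 1.9 kcal/mol took in at least four in five of these reactions: keep it for a further reaction. What the median correction gives here, 13.8 kcal/mol, misses the computed 13.7 kcal/mol by 0.1 kcal/mol: inside the margin.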